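Study notes on one step, as drawn: `C(C)(C)c1ccc(cc1)[C@H](F)[C@]([C:2](=O)[O-:4])(Cc1ccc(Cl)cc1)C.[CH3:9][Br:5]>>C(C)(c1ccc([C@H](F)[C@@](Cc2ccc(cc2)Cl)([C:2]([O:4][CH3:9])=O)C)cc1)C.[Br-:5]`.

The forecaster thought of O4 coming at C9 from the side opposite Br5. It pictured the three hydrogens on C9 flipping through a nearly planar arrangement. It reasoned that O4 would reach C9 easily, since O4 projected away from the quaternary carbon next to the carboxylate.

For the barrier the forecaster argued from the anion. The forecaster judged the carboxylate a moderate nucleophile because its charge was spread over two oxygens and eased by the nearby fluorine and the aryl rings. It expected the methyl hydrogens of the bromomethane to lie against the carboxylate in the reactant. It reasoned that some of that attraction would have to be given up to reach a linear arrangement, and that this would create a real central barrier. The forecaster assumed a small entropy cost with both partners together, so the free barrier should stay close to the electronic one.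

For the lengths the forecaster began from the energy of the step. It expected a clearly exothermic step, with bromide as a stable, weakly basic leaving group and the ester well stabilised. The forecaster inferred from this an early transition state that was not an extreme one. It expected C9-Br5 to be stretched beyond its normal length, and it expected O4-C9 to be long beside a normal ester single bond.

The step is a halide displacement at carbon by a carboxylate.

Reading the drawing: in the substrate C2 stands on a quaternary carbon that also bears a methyl group, a chlorobenzyl group and a fluorinated carbon with an isopropylphenyl ring. O4 carries the negative charge there. O4-C9 forms and C9-Br5 breaks, and in the product bromide stands alone.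

Both geometries and energies come from a neural network potential named OrbMol v2. Throughout, the scale is gas-phase free energy (1 atm, 298 K, low modes after Grimme), from the complex of both partners, where nothing else is named.

Height of the step: the computation finds a barrier of 15.5 kcal/mol. The blind guess of 12.0 kcal/mol for the barrier lies 3.5 kcal/mol under the calculated value. The path was followed from a single starting conformer.

Now the geometry. The two outer pictures show C9-Br5 measuring 1.96 Å at the reactant end of the path and O4-C9 measuring 1.45 Å at the path's product end. The attack geometry has O4-C9-Br5 at 176° at the transition state.

For the numbers on the bonds, the charges and the Wiberg bond orders stem from GFN2-xTB. The changing bonds carry a bond order of 0.32 for O4-C9 in the transition state, a bond order of 0.57 for C9-Br5 and a bond order of 1.38 for C2-O4.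

On the forming bond, the optimised structure shows an O4-C9 separation of 2.01 Å in the transition state. The guess of 2.05 Å for O4-C9 is 0.04 Å longer than the calculated value.

The leaving side comes out with C9-Br5 measuring 2.40 Å at the saddle point. The forecast of 2.31 Å for C9-Br5 is 0.09 Å shorter than the calculated value. The potential was fitted to ωB97M-V/def2-TZVPD.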